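What is the barrier of this step, and how does its value depend on the level of theory and the medium? The step as drawn is `C=C/C=C/[c:3]1o[cH:6][cH:7][cH:4]1.COC(=O)C[CH:1]=[O:9]>>C=C/C=C/[C@@:3]12O[C@@H:6]([CH:7]=[CH:4]1)[C@H:1](CC(=O)OC)[O:9]2`. In the furan ring, C3 carries the butadienyl chain and the ring oxygen, while C6 bears a hydrogen and is bonded to the same oxygen. C1 is the aldehyde carbon, with O9 on it and a methylene group that leads to the methyl ester. The step drawn here, read from left to right, is a hetero-Diels-Alder reaction of a diene with a heterodienophile. Two bonds form, C6-C1 and C3-O9. C1-O9 drops to a single bond, C6-C7 and C4-C3 drop to single bonds, and C7-C4 rises to a double bond. The reacting atoms make up a ring of six atoms at the exo transition state.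

From the structures alone, the forecaster reasoned that the furan ring would give up its ring conjugation. It reasoned that the conjugation between ring and chain would be lost as C3 became tetrahedral. The aldehyde was thought to be only moderately activated by the ester group one carbon away. The forecaster judged a carbonyl group to be a poorer partner than an activated alkene. The forecaster concluded that all these costs should add to the barrier. Trading the carbon-oxygen double bond and the conjugation for two single bonds should return less than an all-carbon reaction would. Electronic energies with dispersion should still make the association look favourable, so the forecaster expected a reaction energy on the downhill side.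

Now the calculation. The level is ωB97M-V/def2-TZVP//B3LYP-D3(BJ)/def2-SVP in the gas phase, the energies are given in electronic energy and a barrier is counted from the separated molecules, unless something else is named. The saddle point stands at a barrier that comes to 22.5 kcal/mol in electronic energy above the separated molecules at ωB97M-V/def2-TZVP//B3LYP-D3(BJ)/def2-SVP in the gas phase. For the climb, the blind forecast of 28.0 kcal/mol for the barrier in electronic energy above the separated molecules at ωB97M-V/def2-TZVP//B3LYP-D3(BJ)/def2-SVP in the gas phase turned out 5.5 kcal/mol too high.

Across the levels, one set of structures, the saddle point and the minima on both sides as optimised at B3LYP-D3(BJ)/def2-SVP, gives a barrier in electronic energy above the separated molecules in the gas phase of 21.7 kcal/mol at B3LYP-D3(BJ)/def2-SVP, 20.1 kcal/mol at B3LYP-D3(BJ)/6-31G(d), 25.4 kcal/mol at B3LYP-D3(BJ)/def2-TZVP, 23.6 kcal/mol at M06-2X/6-311+G(d,p) and 22.5 kcal/mol at ωB97M-V/def2-TZVP. Taking the level of the geometries as the reference, going from B3LYP-D3(BJ)/def2-SVP to B3LYP-D3(BJ)/6-31G(d)//B3LYP-D3(BJ)/def2-SVP, in electronic energy in the gas phase, lowers the barrier, counted from the separated molecules, by 1.6 kcal/mol. With the triple-zeta basis, going from B3LYP-D3(BJ)/def2-SVP to B3LYP-D3(BJ)/def2-TZVP//B3LYP-D3(BJ)/def2-SVP, in electronic energy in the gas phase, raises the barrier, counted from the separated molecules, by 3.7 kcal/mol. For the change of functional, going from B3LYP-D3(BJ)/def2-SVP to M06-2X/6-311+G(d,p)//B3LYP-D3(BJ)/def2-SVP, in electronic energy in the gas phase, raises the barrier, counted from the separated molecules, by 1.9 kcal/mol.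

Continuum models come last. With acetonitrile, the barrier, counted from the separated molecules, moves by 0.5 kcal/mol on the way from the gas phase into a conductor-like polarizable continuum model of acetonitrile, at B3LYP-D3(BJ)/def2-SVP, in electronic energy: the two values count as about the same. The second acetonitrile model reads alike in form: the barrier, counted from the separated molecules, moves by 0.9 kcal/mol on the way from the gas phase into the SMD (solvation model based on density) continuum model of acetonitrile, at B3LYP-D3(BJ)/def2-SVP, in electronic energy: the two values count as about the same. With toluene, the barrier, counted from the separated molecules, moves by 0.3 kcal/mol on the way from the gas phase into a conductor-like polarizable continuum model of toluene, at B3LYP-D3(BJ)/def2-SVP, in electronic energy: the two values count as about the same. For the second toluene model, the barrier, counted from the separated molecules, moves by 0.8 kcal/mol on the way from the gas phase into the SMD (solvation model based on density) continuum model of toluene, at B3LYP-D3(BJ)/def2-SVP, in electronic energy: the two values count as about the same.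

The step arrives at a reaction energy of 1.6 kcal/mol in electronic energy between the separate, relaxed molecules of the two sides at ωB97M-V/def2-TZVP//B3LYP-D3(BJ)/def2-SVP in the gas phase. The blind forecast of -6.0 kcal/mol for the reaction energy in electronic energy between the separate, relaxed molecules of the two sides at ωB97M-V/def2-TZVP//B3LYP-D3(BJ)/def2-SVP in the gas phase turned out 7.6 kcal/mol too low. The path also has a reaction energy of 9.4 kcal/mol in electronic energy between the minima at the two ends of the path at ωB97M-V/def2-TZVP//B3LYP-D3(BJ)/def2-SVP in the gas phase. The geometries carry a reaction energy of 19.5 kcal/mol in electronic energy between the minima at the two ends of the path at B3LYP-D3(BJ)/def2-SVP in the gas phase.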